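`CC[N:9]=[N+:1]=[N-:6].C/[CH:4]=[CH:7]\OC(F)(F)F`

Begin with the bonds you have to make and unmake: N9-C7 and N6-C4 are new, and N9-N1 and C7-C4 each drop to a single bond. Here is the reaction as drawn: `CC[N:9]=[N+:1]=[N-:6].C/[CH:4]=[CH:7]\OC(F)(F)F>>CC[N:9]1[N:1]=[N:6][C@H:4](C)[C@@H:7]1OC(F)(F)F`.

Read the left side with me. In the azide, N9 carries the ethyl group and is joined to N1, and N1 is joined to N6, so you have a chain of three nitrogens with a positive formal charge on N1 and a negative one on N6. In the alkene, C4 carries the methyl group, C7 carries the trifluoromethoxy group, and each of the two holds one hydrogen.

Now read the right side. N9 is bonded to C7 and N6 to C4, so the trifluoromethoxy group stands on the carbon next to N9 and the methyl group on the carbon next to N6. The three nitrogens and the two carbons close a ring of five atoms, and the drawing carries no formal charges any more. C4 and C7 are both drawn as stereocentres on the right.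

The step drawn here, read from left to right, is a 1,3-dipolar cycloaddition of an azide to an alkene.

Now you turn to the path from the reactant end. Keep in mind the setting, unless another is named: electronic energy, B3LYP-D3(BJ)/def2-SVP, the gas phase, with a barrier measured from the complex of the two partners. For the bonds, the charges are IAO charges and the bond orders are of Wiberg's kind, in the IAO basis. The path has a single stage.

You want two distances in view, N9-C7 and N6-C4. 26% into the stretch of the path in which the bonds change, the electronic energy at B3LYP-D3(BJ)/def2-SVP in the gas phase stands at 18.2 kcal/mol above the complex of the two partners; N9-C7 is 2.29 Å long (bond order 0.18), N6-C4 is 2.27 Å long (0.20).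

Where does the transition state lie? The transition state comes at 41% of the stretch of the path in which the bonds change. And how far have the bond changes come by then? Judged by how far the bond changes have come at the transition state, 34% on average (under 40% early, over 60% late), the transition state is early; the per cent of the stretch says where it lies on the way, which is another measure. How high is that saddle point, then? The calculation gives a barrier of 20.5 kcal/mol at B3LYP-D3(BJ)/def2-SVP in the gas phase, in electronic energy, above the complex of the two partners, and beside it stands a barrier of 25.0 kcal/mol at ωB97M-V/def2-TZVP//B3LYP-D3(BJ)/def2-SVP in the gas phase, in electronic energy, above the complex of the two partners.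

Now return to N9-C7 and N6-C4. 51% into the stretch of the path in which the bonds change, the electronic energy at B3LYP-D3(BJ)/def2-SVP in the gas phase stands at 19.2 kcal/mol above the complex of the two partners; N9-C7 is 2.06 Å long (bond order 0.45), N6-C4 is 1.99 Å long (0.52). The path goes on beyond the point at 51% of that stretch: the energy there is still 45.2 kcal/mol above the minimum at the product end of the path. Over the step as drawn, the calculation finds a reaction energy of -26.0 kcal/mol at B3LYP-D3(BJ)/def2-SVP in the gas phase, in electronic energy, between the minima at the two ends of the path.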